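`CO[c:5]1o[cH:9][cH:3][cH:6]1.COC(OC)[CH:7]=[O:4]`

I start with what changes. One position varies: the group on C5 of the furan ring. Four groups are tried there: methoxy, chloro, bromo and methylthio. I write the four molecules down: `COc1ccco1`, `Clc1ccco1`, `Brc1ccco1` and `CSc1ccco1`. Each one meets the same partner, `COC(C=O)OC`, an aldehyde with a dimethoxymethyl group on its carbonyl carbon.

Now the reaction itself, drawn for the methoxy member: `CO[c:5]1o[cH:9][cH:3][cH:6]1.COC(OC)[CH:7]=[O:4]>>COC(OC)[C@H:7]1[C@H:9]2O[C@:5](OC)([CH:6]=[CH:3]2)[O:4]1`. I read the labels with care. C5 carries the methoxy group and stands next to the ring oxygen. C9 stands on the other side of that ring oxygen. C3 and C6 lie between them, with C3 beside C9 and C6 beside C5. In the aldehyde, C7 is the carbonyl carbon and O4 is its oxygen. The labels carry over to the other three members. C5 is always the carbon bearing the group.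

Two bonds form: C9-C7 and C5-O4. I count the atoms of the new ring. C9, C3, C6, C5, O4 and C7 make a ring of six atoms at the transition state.

The drawn product tells me what else changes. C7-O4 drops to a single bond. C9-C3 drops to a single bond. C6-C5 drops to a single bond. C3-C6 rises to a double bond.

Next I count neighbours. C5 begins with three: the ring oxygen, C6 and the varied group. In the product it has four, with O4 as the new one. C9 begins with the ring oxygen, C3 and a hydrogen. In the product C7 joins them. C7 begins with O4, a hydrogen and the dimethoxymethyl carbon. In the product it has C9 as well. C9 and C5 keep the ring oxygen between them, and they now have a second link through C7 and O4. For comparison, here is the bromo product: `COC(OC)[C@@H]1O[C@@]2(Br)C=C[C@@H]1O2`.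

All of that is common to the four members. What differs stands in one place, directly on C5. C5 is itself a reacting atom: it is the carbon that takes up O4. The varied group is therefore attached to one end of a new bond.

I sort the members by what stands on C5 as drawn. In the methoxy member, C5 carries an oxygen with a methyl group on it. In the methylthio member, C5 carries a sulfur with a methyl group on it. That is my first pair: one heteroatom linking a methyl group to the ring. In the chloro and bromo members, a single halogen atom stands on C5. That is my second pair. Ring size gives me no further sorting, and neither does the atom that bonds to C5, which is O4 each time.

Now the open questions. How high is the barrier for each member? Does the reaction energy go along with it? Which of the two new bonds has come further at the transition state? How long is each of them at that point? I take these one at a time.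

Heights need a convention, and I fix it now. Unless the sentence names something else, read every energy as electronic energy at ωB97M-V/def2-TZVP on geometries from B3LYP-D3(BJ)/def2-SVP in the gas phase and every barrier as measured from the separated molecules. The members are compared by their exo transition states, and the endo ones are left out.

The barriers come next. The calculation arranges the four members, in rising order of the barrier in electronic energy above the separated molecules at ωB97M-V/def2-TZVP//B3LYP-D3(BJ)/def2-SVP in the gas phase: the methoxy member, 10.6 kcal/mol; the methylthio member, 16.0 kcal/mol; the chloro member, 19.8 kcal/mol, and the bromo member, 20.4 kcal/mol, about the same. The spread across the series is a range of 9.8 kcal/mol between the lowest and the highest value of the barrier in electronic energy above the separated molecules at ωB97M-V/def2-TZVP//B3LYP-D3(BJ)/def2-SVP in the gas phase in the series. Beside it stands a range of 10.8 kcal/mol between the lowest and the highest value of the barrier in electronic energy above the separated molecules at B3LYP-D3(BJ)/def2-SVP in the gas phase in the series.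

I move to one other quantity: the reaction energy. For the four reactions, in rising order of the reaction energy in electronic energy between the separate, relaxed molecules of the two sides at ωB97M-V/def2-TZVP//B3LYP-D3(BJ)/def2-SVP in the gas phase: the methoxy member, -11.2 kcal/mol; the chloro member, -5.6 kcal/mol, and the bromo member, -5.0 kcal/mol, and the methylthio member, -4.7 kcal/mol, about the same.

Now I go to the bonds at the transition state. I need a measure of progress. The bond orders are of Wiberg's kind, in the IAO basis, at B3LYP-D3(BJ)/def2-SVP. The two new bonds have nothing drawn between their atoms at the start and are single bonds in the product. I want to know where each stands between those two ends. How far has C9-C7 come? In the calculation, in rising order of the share of its change in bond order that C9-C7 has made at the transition state: the chloro member, 63%, and the methoxy member, 63%, and the bromo member, 64%, about the same; the methylthio member, 70%. And C5-O4? For this bond, in rising order of the share of its change in bond order that C5-O4 has made at the transition state: the methoxy member, 24%; the methylthio member, 31%, and the chloro member, 34%, and the bromo member, 35%, about the same.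

Which of the two has come further in each member? I go pair by pair. In the pair with a methyl group, C9-C7 is further along than C5-O4 at the transition state of the methoxy member, and at the transition state of the methylthio member, C9-C7 is further along than C5-O4. In the halogen pair, at the transition state of the chloro member, C9-C7 is further along than C5-O4, and at the transition state of the bromo member, C5-O4 is less advanced than C9-C7.

Where on the path does the saddle point stand? The transition state is central in all four members.

Progress is one measure and distance is another. I turn to the lengths at the saddle point, one bond at a time. For the new carbon-carbon bond, in rising order of the length of C9-C7 at the transition state: the methylthio member, 1.77 Å; the bromo member, 1.83 Å, and the methoxy member, 1.83 Å, and the chloro member, 1.84 Å, about the same. For the new carbon-oxygen bond, in rising order of the length of C5-O4 at the transition state: the bromo member, 2.08 Å, and the chloro member, 2.08 Å, about the same; the methylthio member, 2.15 Å; the methoxy member, 2.22 Å.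

Does the C5-O4 distance at the transition state go along with the barrier here?

Among the four members, in every pair that differs in both, the lower barrier in electronic energy above the separated molecules at ωB97M-V/def2-TZVP//B3LYP-D3(BJ)/def2-SVP in the gas phase goes with the longer C5-O4 distance at the transition state.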